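The reaction as drawn is `Brc1ccc([C:2]([CH:7]=[C:9]=[O:10])=[O:8])cc1.C[CH:3]=[O:1]>>C[C@@H:3]1[O:8][C:2](c2ccc(Br)cc2)=[CH:7][C:9](=[O:10])[O:1]1`. In the ketene, C9 carries O10 and is joined to C7, a carbon with one hydrogen. C7 is joined to C2, which holds the carbonyl oxygen O8 and a benzene ring with a bromine opposite. In the aldehyde, C3 holds a methyl group, a hydrogen and O1. As drawn, from left to right, this step is a [4+2] cycloaddition of an alpha-oxoketene with a carbonyl compound to a 1,3-dioxin-4-one. Two bonds form, O8-C3 and C9-O1. O8-C2, C7-C9 and C3-O1 drop to single bonds, and C2-C7 rises to a double bond. The product is a six-membered ring holding two oxygens.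

From the structures one would expect C9 to be strongly electrophilic next to its own carbonyl and the acyl group. The aldehyde oxygen O1 should then attack it readily. The forecaster reasoned that the ring with its bromine would keep the diene electron-poor. It expected the methyl group on C3 to cost next to nothing. For the overall energy, the forecaster argued that losing the cumulated ketene would push the step downhill. It expected two strong carbon-oxygen single bonds to replace two pi bonds. The ester-type carbonyl should add stabilisation, and the new ring should carry only a small penalty.

Now to the height of the step: what follows is electronic energy at ωB97M-V/def2-TZVP on geometries from B3LYP-D3(BJ)/def2-SVP in the gas phase wherever nothing else is named, with each barrier counted from the separated molecules. The calculation finds a barrier in electronic energy above the separated molecules at ωB97M-V/def2-TZVP//B3LYP-D3(BJ)/def2-SVP in the gas phase that comes to 2.2 kcal/mol. The blind forecast of 11.0 kcal/mol for the barrier in electronic energy above the separated molecules at ωB97M-V/def2-TZVP//B3LYP-D3(BJ)/def2-SVP in the gas phase lies 8.8 kcal/mol over the calculated value.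

The other kinds of energy come next, one at a time. The first rung is a barrier in electronic energy with zero-point energy above the separated molecules at ωB97M-V/def2-TZVP//B3LYP-D3(BJ)/def2-SVP in the gas phase that comes to 4.0 kcal/mol. Then comes a barrier in enthalpy above the separated molecules at ωB97M-V/def2-TZVP//B3LYP-D3(BJ)/def2-SVP in the gas phase that comes to 3.4 kcal/mol. The step then shows a barrier in free energy (harmonic, 1 atm) above the separated molecules at ωB97M-V/def2-TZVP//B3LYP-D3(BJ)/def2-SVP in the gas phase that comes to 16.5 kcal/mol. The treatment of low modes after Grimme gives each vibration an entropy between that of a harmonic oscillator and that of a free rotor, closer to the rotor the softer the vibration, while zero-point energy and enthalpy stay harmonic. That treatment yields a barrier in free energy (low modes after Grimme, 1 atm) above the separated molecules at ωB97M-V/def2-TZVP//B3LYP-D3(BJ)/def2-SVP in the gas phase that comes to 17.0 kcal/mol. Changing the standard state leaves a barrier in free energy (harmonic, 1 M) above the separated molecules at ωB97M-V/def2-TZVP//B3LYP-D3(BJ)/def2-SVP in the gas phase that comes to 14.6 kcal/mol. The same change under Grimme's treatment leaves a barrier in free energy (low modes after Grimme, 1 M) above the separated molecules at ωB97M-V/def2-TZVP//B3LYP-D3(BJ)/def2-SVP in the gas phase that comes to 15.1 kcal/mol.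

All of these start from the separated molecules. The other start is the complex that the two partners form on meeting. From there the calculation has a barrier in electronic energy above the complex of the two partners at ωB97M-V/def2-TZVP//B3LYP-D3(BJ)/def2-SVP in the gas phase that comes to 8.0 kcal/mol. The same start carries a barrier in free energy (harmonic, 1 M) above the complex of the two partners at ωB97M-V/def2-TZVP//B3LYP-D3(BJ)/def2-SVP in the gas phase that comes to 11.5 kcal/mol. Counted from the complex of the two partners the barrier in electronic energy at B3LYP-D3(BJ)/def2-SVP in the gas phase is 7.6 kcal/mol higher than counted from the separated molecules. The depth of the complex is no sharp number here: in a double-zeta basis close partners borrow each other's basis functions, and that lowers both the complex and the transition state by a few kcal/mol against the separated molecules.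

Last comes where the step leads. The two sides show a -32.8 kcal/mol reaction energy in electronic energy between the separate, relaxed molecules of the two sides at ωB97M-V/def2-TZVP//B3LYP-D3(BJ)/def2-SVP in the gas phase. The blind forecast of -32.0 kcal/mol for the reaction energy in electronic energy between the separate, relaxed molecules of the two sides at ωB97M-V/def2-TZVP//B3LYP-D3(BJ)/def2-SVP in the gas phase lies 0.8 kcal/mol over the calculated value and counts as a hit. The path has a -27.0 kcal/mol reaction energy in electronic energy between the minima at the two ends of the path at ωB97M-V/def2-TZVP//B3LYP-D3(BJ)/def2-SVP in the gas phase. The geometry method has a -26.9 kcal/mol reaction energy in electronic energy between the minima at the two ends of the path at B3LYP-D3(BJ)/def2-SVP in the gas phase.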